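How high is the barrier here? I turn to the drawing.

`[CH2:8]1[N:1]([C:4]2(C)CCN(CC2)C(=O)c2c(cccc2C)C)[CH2:2][CH2:7][CH:3]([CH2:5]c2ccc(C(F)(F)F)cc2)[CH2:6]1`

I read the moving part first. It is the six-membered ring C2-C7-C3-C6-C8-N1. No bond forms or breaks: this is a piperidine ring moving out of its chair. I look at what hangs on it. N1 carries C4, and C4 carries a methyl group and belongs to a second six-membered ring. That second ring holds an amide, and the amide leads to a dimethylphenyl group. C3 carries C5, the methylene of a benzyl group, and its aryl ring bears a trifluoromethyl group. The chair is the one in which C5 on C3 is equatorial and C4 on N1 is equatorial. From the chair the ring moves to a boat-like form. I note where the numbers come from. Behind coordinates and energies stands a neural network potential named OrbMol v2.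

The forecaster, with only the drawing and the motion in hand, began from cyclohexane and took the climb from chair to twist-boat as the natural reference. It reasoned that swapping a ring carbon for N1 trimmed the torsional cost a little, as bonds to nitrogen rotate softly and nitrogen has fewer hydrogens to eclipse, and that N1 could flatten and invert a little as the ring distorted. It saw C4 as the key neighbour, a fully substituted carbon that pressed on C2 and C8 even when equatorial and so already strained the chair. Twisting the ring, it judged, let that group find a better rotation, which took a little off both the barrier and the end energy. The benzyl group on C3 sat far from N1, and the forecaster gave it a cheap isoclinal-like place in the twist form, with freedom to swing. It treated the aryl ring with its trifluoromethyl group and the distant amide as spectators, allowing at most a weak dispersion contact. It therefore settled on a barrier just under the cyclohexane value and an end form lying a little below the cyclohexane twist-boat.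

The potential was built to copy ωB97M-V with def2-TZVPD. I take the energies in order. Values are gas-phase electronic energy, measured from the starting form. The ring passes over a saddle point 8.8 kcal/mol above the start. The barrier rests on a single initial conformer. On the barrier the forecaster offered 9.5 kcal/mol, which is 0.7 kcal/mol too high. Counted from the start, the final form is 4.9 kcal/mol higher. For the end minus the start the guess stood at 4.5 kcal/mol, 0.4 kcal/mol too low. I also read off a return barrier of 3.9 kcal/mol. Then I check the geometry. The sum of the three bond angles at N1 reads 338° at the saddle point, against about 340° in the chair and about 340° in the boat-like form. The total pucker of the ring moves from 0.59 Å through 0.60 Å at the saddle to 0.71 Å. I mark the limit of this path. Other ways out of this chair, and the other chair, were not computed.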